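`COc1cccc(/[C:6](=[N:3]\C)[O:1][C:8](C)=O)c1`

In the reactant, C6 carries three things: an aryl ring with a methoxy group in the meta position, a double bond to N3 and a single bond to O1. N3 bears a methyl group. O1 bears an acetyl group, attached through its carbonyl carbon, C8. The step as drawn is `COc1cccc(/[C:6](=[N:3]\C)[O:1][C:8](C)=O)c1>>COc1cccc([C:6]([N:3](C)[C:8](C)=O)=[O:1])c1`.

Which bonds have to change? The acetyl group ends up on N3, which keeps its methyl group: N3-C8 forms and O1-C8 breaks. C6-N3 drops to a single bond and C6-O1 rises to a double bond, and C6 becomes a carbonyl carbon that bears the aryl ring and the nitrogen. The step drawn here, read from left to right, is a Mumm rearrangement.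

Where do the structures come from? The saddle point and the minima on both sides were optimised at B3LYP-D3(BJ)/def2-SVP, the geometry's own level. Each other level in this text is a single point on those structures. Two questions stand open. How high is the barrier at each level, and how far does each number differ from the one at the geometry's own level?

The geometry's own level comes first. Barriers are counted from the reactant at its lowest located minimum; unless something else is named they are given in electronic energy, in the gas phase, at B3LYP-D3(BJ)/def2-SVP. The calculation gives a 16.8 kcal/mol barrier in electronic energy above the reactant at its lowest located minimum at B3LYP-D3(BJ)/def2-SVP in the gas phase. Across the whole step there is a reaction energy in electronic energy between the separate, relaxed molecules of the two sides at B3LYP-D3(BJ)/def2-SVP in the gas phase that comes to -19.1 kcal/mol.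

What stands at PBE0-D3(BJ)/def2-SVP, where the basis set stays and the functional changes? That single point yields a 15.9 kcal/mol barrier in electronic energy above the reactant at its lowest located minimum at PBE0-D3(BJ)/def2-SVP//B3LYP-D3(BJ)/def2-SVP in the gas phase. For the whole step it has a reaction energy in electronic energy between the separate, relaxed molecules of the two sides at PBE0-D3(BJ)/def2-SVP//B3LYP-D3(BJ)/def2-SVP in the gas phase that comes to -20.2 kcal/mol. In electronic energy in the gas phase, the change from B3LYP-D3(BJ)/def2-SVP to PBE0-D3(BJ)/def2-SVP//B3LYP-D3(BJ)/def2-SVP moves the barrier, counted from the reactant at its lowest located minimum, by 0.9 kcal/mol, which counts as about the same.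

Now the functional stays and the basis set changes: what stands at PBE0-D3(BJ)/def2-TZVP? Here the saddle point comes out with a 16.2 kcal/mol barrier in electronic energy above the reactant at its lowest located minimum at PBE0-D3(BJ)/def2-TZVP//B3LYP-D3(BJ)/def2-SVP in the gas phase. The two ends of the step are separated by a reaction energy in electronic energy between the separate, relaxed molecules of the two sides at PBE0-D3(BJ)/def2-TZVP//B3LYP-D3(BJ)/def2-SVP in the gas phase that comes to -17.8 kcal/mol. In electronic energy in the gas phase, the change from B3LYP-D3(BJ)/def2-SVP to PBE0-D3(BJ)/def2-TZVP//B3LYP-D3(BJ)/def2-SVP moves the barrier, counted from the reactant at its lowest located minimum, by 0.6 kcal/mol, which counts as about the same.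

One further functional remains, on that same basis set: what stands at ωB97M-V/def2-TZVP? The single point on the saddle point and the minima gives a 19.1 kcal/mol barrier in electronic energy above the reactant at its lowest located minimum at ωB97M-V/def2-TZVP//B3LYP-D3(BJ)/def2-SVP in the gas phase. For the whole step the result is a reaction energy in electronic energy between the separate, relaxed molecules of the two sides at ωB97M-V/def2-TZVP//B3LYP-D3(BJ)/def2-SVP in the gas phase that comes to -16.5 kcal/mol. In electronic energy in the gas phase, the change from B3LYP-D3(BJ)/def2-SVP to ωB97M-V/def2-TZVP//B3LYP-D3(BJ)/def2-SVP raises the barrier, counted from the reactant at its lowest located minimum, by 2.3 kcal/mol.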